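What does this step do to its atoms, and what margin should I keep for a further step of the same kind?

Let us begin with the groups on the reacting atoms as drawn: `FC(F)(F)[C:3]#[N+:9][S-:4].c1csc([CH:5]=[O:8])c1>>FC(F)(F)[C:3]1=[N:9][S:4][C@@H:5](c2cccs2)[O:8]1`.

As drawn, from left to right, this step is a 1,3-dipolar cycloaddition of a nitrile sulfide to a carbonyl group.

On the left stand two molecules. The nitrile sulfide carries a trifluoromethyl group on C3. C3 is drawn triply bonded to N9, which bears a formal plus charge, and N9 is joined to S4, which bears a formal minus charge. The partner is a thiophene aldehyde: its aldehyde carbon C5 carries one hydrogen and the thiophene ring, attached through the ring carbon next to the ring sulfur, and C5 is doubly bonded to O8.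

On the right stands one neutral molecule with a five-membered ring of C3, N9, S4, C5 and O8. Two bonds are new. C3-O8 forms between the carbon of the dipole and the carbonyl oxygen, and S4-C5 forms between the sulfur of the dipole and the carbonyl carbon. No bond is gone outright. O8-C5 drops to a single bond, and C3-N9 is drawn double in the ring. C5 now bears hydrogen, the thiophene ring, S4 and O8, and is drawn as a stereocentre with one configuration.

Reaction energies are differences between the separate, relaxed molecules of the two sides; the energies are electronic, in the gas phase; both levels are run on one set of geometries, from B3LYP-D3(BJ)/def2-SVP.

The reaction energy of this step is -32.8 kcal/mol at B3LYP-D3(BJ)/def2-SVP, -42.4 kcal/mol at ωB97M-V/def2-TZVP: the reaction energy shifts by -9.6 kcal/mol.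

Over 63 counted steps of this class, the same change of level shifts the reaction energy by -8.3 kcal/mol in the median, by -10.0 kcal/mol to -6.9 kcal/mol in eight of ten; among those counted, this step lies inside that span.

With a further step of this class in hand, take 8.3 kcal/mol off its reaction energy at B3LYP-D3(BJ)/def2-SVP to estimate the one at ωB97M-V/def2-TZVP, allowing 1.7 kcal/mol, as far as that span reaches from the median; that margin is on the change of level alone.

Applied to this step, the rule turns -32.8 kcal/mol into -41.1 kcal/mol (less 8.3 kcal/mol); at ωB97M-V/def2-TZVP the calculation gives -42.4 kcal/mol, a gap of 1.3 kcal/mol, inside the margin.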